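Look at the groups on the reacting atoms in `C=C[CH:8]=[CH2:5].C=[CH:9][OH:6]>>C=C[CH:8]([CH2:5][OH:6])[CH:9]=C`: you find a hydroxyl group on C9 and a vinyl group on C8. Sorted by what happens to the bonds, this step stands with steps that start from two molecules, from a public data set, recomputed alike, in which likewise a carbon-carbon bond forms, a carbon-oxygen bond forms, a carbon-oxygen bond breaks and a carbon-carbon double bond becomes a single bond. For the class it counts which bonds change and which of them share an atom, nothing else in the molecules; no member has more than 10 non-hydrogen atoms.

What are the two molecules? On the left you have butadiene, a chain of four carbons with two double bonds. C5 is a methylene end of that chain, double-bonded to C8, and C8 carries one hydrogen. The partner is vinyl alcohol, a two-carbon molecule. Its C9 carries one hydrogen and the oxygen O6, and a double bond joins C9 to a methylene carbon.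

Which bonds change? C9-C8 forms, and this new carbon-carbon bond joins the two molecules. O6-C5 forms as well, and O6-C9 breaks. C8-C5 drops to a single bond. At the saddle point, the reacting atoms C8, C5, O6 and C9 form a ring of four atoms.

And what is new in the product? You now have a chain-branching carbon: C8 bears two vinyl groups, one of them attached through C9, along with its hydrogen and C5. C5 now bears the hydroxyl group through O6, and C9 bears no oxygen.

Both barriers are electronic energies in the gas phase, counted from the separated molecules, on geometries from B3LYP-D3(BJ)/def2-SVP. 72.7 kcal/mol at M06-2X/def2-TZVP, 71.4 kcal/mol at ωB97M-V/def2-TZVP: this step's barrier moves by -1.3 kcal/mol between the two. The class's own record, 179 steps computed alike: a median move of -2.8 kcal/mol, eight of ten from -4.1 kcal/mol to -1.7 kcal/mol: this step lies over the upper end of that span. For a next step computed alike expect the barrier at ωB97M-V/def2-TZVP within 1.3 kcal/mol of its barrier at M06-2X/def2-TZVP plus the class's median: it held in eight of ten or more of these steps. With nothing added this step's barriers at M06-2X/def2-TZVP and at ωB97M-V/def2-TZVP lie 1.3 kcal/mol apart; with the median added the sum reads 69.9 kcal/mol and misses by 1.5 kcal/mol: outside the allowance; here the barrier at M06-2X/def2-TZVP taken as it is lies nearer than the sum. This step is one of the 179 steps counted.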